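In the substrate `c1c(C)cc(cc1)N1C[C@@H:2](N(C(N1)=O)O)C`, C2 bears H2, a methyl group, a ring methylene and the nitrogen that carries the hydroxyl group, and that nitrogen is itself bonded to a carbonyl carbon. In the phthalimide oxyl `c12c(C([N:5](C1=O)[O:7])=O)cccc2`, O7 stands on N5, and N5 lies between two carbonyl groups. Drawn as a whole, the step is `O=C1N(O)[C@@H:2](C)CN(c2cc(C)ccc2)N1.O=C1c2ccccc2C(=O)[N:5]1[O:7]>>c1c(cc(cc1)N1C[C:2](C)N(C(=O)N1)O)C.c12C([N:5](C(=O)c2cccc1)[OH:7])=O`.

As drawn, the step is a hydrogen atom transfer to the phthalimide N-oxyl radical.

Between the two sides of the drawing, C2-H2 breaks and H2-O7 forms, and the product of the substrate has its radical centre at C2.

From the structures the forecaster expected the new radical at C2 to gain from the tertiary position and from the neighbouring nitrogen lone pair. That lone pair should help less than in a simple amine, because the carbonyl would tie it up and the attached oxygen would withdraw electrons. The forecaster thought that the ring might align the breaking bond imperfectly with the lone pair. The forecaster reasoned that the carbon-hydrogen bond would be close in strength to the new oxygen-hydrogen bond. A polar match between the oxyl and the carbon should ease the abstraction, and the tertiary centre should raise the barrier slightly. The forecaster expected loss of zero-point energy in the stretching mode to reduce the barrier. A tighter and more ordered transition state should raise the free energy. The forecaster assumed a roughly central transition state, and it reasoned that the bond forming to oxygen would be the shorter one, since bonds to oxygen should be inherently shorter.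

Now the geometry. The carbon-hydrogen bond under attack appears with C2-H2 measuring 1.09 Å at the path's reactant end and C2-H2 at 1.30 Å at the transition state. The forecast of 1.32 Å for C2-H2 ended up 0.02 Å too long. On the oxygen side, the optimised structures have H2-O7 measuring 1.24 Å at the transition state and H2-O7 at 0.99 Å at the path's end. The blind guess of 1.21 Å for H2-O7 in the transition structure turned out 0.03 Å too short. N5-O7, drawn as a single bond on both sides, shows N5-O7 of length 1.25 Å at the reactant end, N5-O7 at 1.33 Å at the saddle point and N5-O7 at 1.36 Å at the product end of the path.

How high is the step? For the energies, the zero is the complex of the two partners, in gas-phase free energy (298 K and 1 atm, Grimme's treatment of low modes). The neural network potential OrbMol v2 produced the geometries and energies. The potential was built to copy ωB97M-V with def2-TZVPD. The electronic energies were corrected by a small network trained on similar steps at the potential's target DFT level. The computation yields a barrier of 15.0 kcal/mol. The blind guess of 12.0 kcal/mol for the barrier was 3.0 kcal/mol too low. For the step as a whole, the calculation returns an energy of reaction of 7.4 kcal/mol between the minima at either end, where the products remain together as one complex. At this level and between these complexes, the step lies further uphill than the forecaster's guess of similar bond strengths implied. A single conformer and arrangement of the partners was followed, and a lower one is not ruled out. Thermal terms come from the uncorrected potential.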